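Which bonds change, between which named atoms, in the step `CCC[CH2:3]/[CH:9]=[CH:4]\[CH:2]=[CH:1]/[CH:10]=[CH2:5]>>CCC/[CH:3]=[CH:9]/[CH:4]=[CH:2]\[CH:1]=[CH:10]/[CH3:5]`, and what does each reacting atom bear on either side of it?

In the reactant, an unbranched chain of ten carbons, C3 is a methylene carbon bearing a propyl group, the hydrogen H3, another hydrogen and the alkene carbon C9. At the other end of the reacting stretch, C5 is a terminal methylene carbon with two hydrogens, doubly bonded to C10. Between these two atoms lies a conjugated triene: the double bonds C9-C4, C2-C1 and C10-C5 are joined by the single bonds C4-C2 and C1-C10, and the two inner double bonds, C9-C4 and C2-C1, are drawn cis. C9, C4, C2, C1 and C10 each bear one hydrogen and no other group.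

As drawn, from left to right, this step is a [1,7]-sigmatropic hydrogen shift.

Seven carbons take part, running C3, C9, C4, C2, C1, C10, C5 along the chain, and H3 is the one atom that changes its partner. The bond H3-C3 breaks and the bond H3-C5 forms. C3-C9 rises to a double bond, C4-C2 rises to a double bond, and C1-C10 rises to a double bond. C9-C4, C2-C1 and C10-C5 each drop to a single bond. No carbon-carbon bond forms or breaks, so the skeleton stays one unbranched chain of ten atoms, and C9, C4, C2, C1 and C10 keep their one hydrogen each.

The product is again an open-chain triene, with its new double bonds at C3-C9, C4-C2 and C1-C10. C3 now bears the propyl group and one hydrogen, and C5 is a methyl carbon that holds the former H3 and two further hydrogens. As drawn, the propyl group and C4 lie trans across C3-C9, and C4-C2 and C1-C10 are cis.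

In this class one molecule passes through the saddle point; level, geometries and harmonic frequencies: B3LYP-D3(BJ)/def2-SVP; an ideal gas, 298.15 K, 1 atm; barriers count from the reactant at its lowest located minimum. The Gibbs free energy of activation is the electronic barrier plus the changes in zero-point energy and thermal enthalpy, plus the entropy term, which is minus the temperature times the change in entropy. In electronic energy 21.1 kcal/mol, in free energy 20.2 kcal/mol: this reaction's correction comes to -0.9 kcal/mol. Four in five of 333 counted reactions of the class show a correction from -1.4 kcal/mol to 0.0 kcal/mol, median -0.6 kcal/mol; here it lies inside that range. Taking 0.6 kcal/mol off the electronic barrier of each of these reactions gave the one in free energy to within 0.8 kcal/mol in at least four cases in five: the margin to keep. For this reaction the median correction gives 20.5 kcal/mol, the computed barrier 20.2 kcal/mol: a gap of 0.3 kcal/mol, inside the margin.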